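Question: how does the lactone `C[C:8]1=[C:6](N)[CH2:9][C:4](=O)O1` contract to `C=C(N)[C@]1(C)OC1=O`, where on the path does the transition state lie, and how high is the barrier?

Start with what the drawn structures show. The reactant is a ring of five atoms. C8 bears a methyl group and is bonded to the ring oxygen. C6 bears the amino group. C9 is a methylene group between C6 and C4. C4 is the carbonyl carbon, bonded on its other side to the same ring oxygen. In the product, C4, C8 and that oxygen make a ring of three atoms, while C6 with its amino group and C9 stand outside it. The labelled reaction is `C[C:8]1=[C:6](N)[CH2:9][C:4](=O)O1>>C[C@@:8]1([C:6](N)=[CH2:9])O[C:4]1=O`. Four bonds are involved. C4-C8 forms. C9-C4 breaks. C9-C6 rises to a double bond. C8-C6 drops to a single bond. Nothing is added and nothing leaves. At the transition state the reacting atoms form a ring of four atoms.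

What would one expect from the structures alone? The forecaster reasoned that the small product ring should cost much energy, so that the step should be strongly uphill. It reasoned from this that the saddle should sit late, near the product. On the sequence, the forecaster expected C9-C4 to change before C4-C8. It thought that the amino nitrogen could feed electron density through C6 toward C9 as C9 detaches, and that the ring oxygen could support C4. It argued that C8 could take up the new bond only once C4 had swung over. The forecaster still pictured a single passage over one saddle, with no hidden intermediate. It expected a very high barrier, since the geometry of such a migration should be poor.

Now follow the path. Two conventions come before any number: the level is B3LYP-D3(BJ)/def2-SVP in the gas phase and the energies are given in electronic energy, unless something else is named; a barrier is counted from the minimum at the reactant end of the path. Also, by bond order is meant the Wiberg bond order in the IAO basis, by charge the IAO charge.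

Near the reactant end, look at the distance from C4 across to C8 and at the bond that still ties C4 to C9: at 5% of the stretch of the path in which the bonds change the electronic energy at B3LYP-D3(BJ)/def2-SVP in the gas phase is 38.3 kcal/mol above the minimum at the reactant end of the path, with C4-C8 at 2.05 Å (bond order 0.06), C9-C4 at 1.65 Å (0.89).

Next, ask where the top of the path lies. The transition state lies at 58% of the stretch of the path in which the bonds change. On its position: the blind forecast that the transition state would be late does not hold: judged by how far the bond changes have come, the transition state is central. At that place, at the transition state, C4-C8 and C9-C4 are about equally far along. Turning to the sequence of the two bonds, the blind forecast that C9-C4 would change before C4-C8 along the path stays open: the calculation does not settle it.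

How high is the top? The calculation finds a 76.4 kcal/mol barrier in electronic energy above the minimum at the reactant end of the path at B3LYP-D3(BJ)/def2-SVP in the gas phase. A second level on the same geometry yields a 77.6 kcal/mol barrier in electronic energy above the minimum at the reactant end of the path at ωB97M-V/def2-TZVP//B3LYP-D3(BJ)/def2-SVP in the gas phase. The blind forecast of 65.0 kcal/mol for the barrier in electronic energy above the minimum at the reactant end of the path at B3LYP-D3(BJ)/def2-SVP in the gas phase came out 11.4 kcal/mol too low.

Beyond the top, look at the same two distances again near the product end, where the ring of three atoms is to be found: at 98% of the stretch of the path in which the bonds change the electronic energy at B3LYP-D3(BJ)/def2-SVP in the gas phase is 52.2 kcal/mol above the minimum at the reactant end of the path, with C4-C8 at 1.53 Å (bond order 0.86), C9-C4 at 2.43 Å (0.04).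

What remains is the shape of the path as a whole, and here the blind forecast that the path would run in one stage holds: the path has a single stage.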